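`C[C:7]1=[C:5](C(F)(F)F)[C:10](=[O:1])[C:4](=[O:8])[N:3]1C>>C/[C:7]([C:5](C(F)(F)F)=[C:10]=[O:1])=[N:3]\C.[C-:4]#[O+:8]`

`C[C:7]1=[C:5](Br)[C:10](=O)[C:4](=[O:8])[N:3]1C>>C/[C:7]([C:5](Br)=[C:10]=O)=[N:3]\C.[C-:4]#[O+:8]`

The pair shown is made of two reactions of a single class: each time, from left to right as drawn, a loss of carbon monoxide from a pyrrole-2,3-dione to an imidoylketene.

One group separates the two structures: C5 bears a trifluoromethyl group in the trifluoromethyl member and a bromine atom in the bromo member. The left-hand side of each reaction is one molecule, a pyrrole-2,3-dione with a five-membered ring. Its ring runs N3, C4, C10, C5, C7 and back to N3. The right-hand side is two molecules: an open-chain imidoylketene and carbon monoxide, made up of C4 and O8. In both members N3-C4 and C4-C10 break, and the ring is gone. C4-O8, drawn double on the left-hand side, is a triple bond on the right-hand side. In the open chain, N3-C7 rises to a double bond, C10-C5 rises to a double bond, and C5-C7 drops to a single bond. C10 then carries two double bonds, one to C5 and one to its oxygen. The changed group stands on C5 on each side, and C5 is itself an atom whose bonds change. C5 is also next to C10, one end of the broken C4-C10. C4 and N3, the atoms of the other broken bond, lie two bonds from C5, through C10 and C7 respectively.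

The structures of reactants and products were optimised once, at B3LYP-D3(BJ)/def2-SVP, and their harmonic frequencies come from that level too; reaction energies are ranked with their signs, the more negative being the lower, and not ranked at 1.0 kcal/mol or less apart; neither the level nor the medium changes: each number is a reaction energy at B3LYP-D3(BJ)/def2-SVP in the gas phase; either member's reaction energy is a difference between the separate, relaxed molecules of the two sides: right-hand side less left-hand side; free energy is meant at 298.15 K, with each molecule as an ideal gas at 1 atm; two product molecules have more free motion than the one reactant had, and only the free energy counts that gain of entropy. The trifluoromethyl member's reaction energy in electronic energy amounts to 43.0 kcal/mol, the bromo member's to 46.4 kcal/mol; the trifluoromethyl member's reaction energy is the lower of the two, by 3.4 kcal/mol. In free energy, 27.4 kcal/mol is computed as the reaction energy of the trifluoromethyl member, 29.8 kcal/mol as that of the bromo member; the difference comes to 2.4 kcal/mol, and the lower value belongs to the trifluoromethyl member. The difference, the bromo member's reaction energy less the trifluoromethyl member's, is itself a reaction energy: that of a formal exchange, the bromo member's reaction run forwards and the trifluoromethyl member's run backwards. The trifluoromethyl member's reaction energy shifts by -15.6 kcal/mol between electronic energy and free energy; the bromo member's shifts by -16.6 kcal/mol; with its sign, the difference is +3.4 kcal/mol before and +2.4 kcal/mol after the change, 1.0 kcal/mol apart. For 252 counted pairs from 158 reactions of the class, one reaction energy shifts by 16.5 kcal/mol and a pair's difference by 0.4 kcal/mol (median sizes); in eight pairs out of ten the difference changes by 0.9 kcal/mol at most; 196 pairs can be ranked in electronic energy, and in free energy the ranking is unchanged in 190, reversed in none and lost, as too close, in 6; the pairs counted for the class include this pair. If a pair is a new one of this class, the difference in electronic energy is kept as the estimate in free energy, with 0.9 kcal/mol either way covering eight cases out of ten; in 190 of the 196 ranked pairs the lower member stays the same; for a single reaction energy the median shift is 16.5 kcal/mol: at least twice a difference's 0.4 kcal/mol; what is measured is the change of the kind of energy, not the error of the harmonic treatment. Held against that rule, this pair's difference changes by 1.0 kcal/mol, outside the rule's 0.9 kcal/mol; in electronic energy as in free energy, the lower reaction energy belongs to the trifluoromethyl member.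

How often such an estimate holds was counted on some computed cases of the class; for further cases it may hold less often.

B3LYP-D3(BJ)/def2-SVP puts the electronic reaction energies too high: on the same geometries ωB97M-V/def2-TZVP gives +32.6 kcal/mol for the trifluoromethyl member and +36.7 kcal/mol for the bromo member.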